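`C[C:8](C)=[S+:4][O-:1].CC(C)(C)C[C:6]#[CH:9]`

Start with the ring of five reacting atoms at the saddle point, O1, S4, C8, C6 and C9, and find them in the reaction as drawn: `C[C:8](C)=[S+:4][O-:1].CC(C)(C)C[C:6]#[CH:9]>>CC(C)(C)C[C:6]1=[CH:9][O:1][S:4][C:8]1(C)C`. The step drawn here, read from left to right, is a 1,3-dipolar cycloaddition of a sulfine (a thiocarbonyl oxide) to an alkyne.

What do you have on the left? The sulfine `C[C:8](C)=[S+:4][O-:1]` is a chain of three heavy atoms: C8, S4 and O1. C8 carries two methyl groups and is double-bonded to S4. S4 bears a formal plus charge, and O1, joined to S4 by a single bond, bears a formal minus charge. Its partner, `[CH:9]#[C:6]CC(C)(C)C`, is an alkyne with a triple bond between C6 and C9. C9 is the end carbon of the alkyne and bears one hydrogen. C6 bears a methylene group, and that methylene group carries a tert-butyl group.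

So the sulfine offers two ends, C8 and O1, and the alkyne offers two carbons. Which end meets which carbon? As drawn, C8 bonds to C6, the carbon with the methylene group, and O1 bonds to C9, the carbon with the hydrogen. Two bonds form: C8-C6 and O1-C9. And what becomes of the multiple bonds? C8-S4 drops to a single bond, and C6-C9 drops to a double bond.

The product `CC(C)(C)C[C:6]1=[CH:9][O:1][S:4][C:8]1(C)C` holds a new five-membered ring of C6, C9, O1, S4 and C8, and neither S4 nor O1 bears a formal charge in it. C8 now bears its two methyl groups beside its bonds to S4 and C6.

B3LYP-D3(BJ)/def2-SVP, gas phase, for energies, geometries and harmonic frequencies alike; in this class two molecules meet at the saddle point, and both barriers count from the separated molecules. The energy that vibrations keep at absolute zero, the zero-point energy, differs between starting point and saddle point: that difference is added. 15.9 kcal/mol in electronic energy, 17.0 kcal/mol with zero-point energy: a correction of +1.1 kcal/mol. Four in five of 615 counted reactions of the class show a correction from +0.7 kcal/mol to +1.3 kcal/mol, median +1.0 kcal/mol. What to try on a further reaction of the class: add 1.0 kcal/mol, allow a margin of 0.3 kcal/mol; at least four cases in five stayed inside that. Here: 15.9 kcal/mol plus 1.0 kcal/mol makes 16.9 kcal/mol, against 17.0 kcal/mol computed: 0.1 kcal/mol apart, inside the margin.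

How often such an estimate holds was counted on some computed cases of the class; for further cases it may hold less often.

A basis as small as def2-SVP describes oxidised sulfur poorly. With the geometries unchanged, a better level, ωB97M-V/def2-TZVP, gives this step an electronic barrier of 25.8 kcal/mol.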